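`N#C[C:5]([CH:2]=[CH2:9])=[CH2:1].c1csc([CH:3]=[O:7])c1`

Notes for later. On the aldehyde `[O:7]=[CH:3]c1cccs1`, C3 carries O7 and the thiophene ring, and this partner stays the same in all six members. The other partner is a chain of four carbons: the methylene end C1 is bonded to C5, C5 to C2, and C2 to the methylene end C9. C5 is the one place that varies, and its group sits right next to the reacting atom C1.

Take the cyano member as the template: `N#C[C:5]([CH:2]=[CH2:9])=[CH2:1].c1csc([CH:3]=[O:7])c1>>N#C[C:5]1=[CH:2][CH2:9][C@H:3](c2cccs2)[O:7][CH2:1]1`. Two bonds form, C9-C3 and C1-O7, and the reacting atoms make a ring of six atoms at the transition state. C2-C5 rises to a double bond, while C9-C2, C5-C1 and C3-O7 each drop to a single bond. The product `N#C[C:5]1=[CH:2][CH2:9][C@H:3](c2cccs2)[O:7][CH2:1]1` keeps the group on C5, now a ring atom.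

As drawn, the members fall into three sets. In the cyano member `[CH2:9]=[CH:2][C:5](=[CH2:1])C#N` and the formyl member `[CH2:9]=[CH:2][C:5](=[CH2:1])C=O`, C5 bears a carbon multiply bonded to nitrogen or oxygen. In the bromo `[CH2:9]=[CH:2][C:5](=[CH2:1])Br`, chloro `[CH2:9]=[CH:2][C:5](=[CH2:1])Cl` and fluoro `[CH2:9]=[CH:2][C:5](=[CH2:1])F` members, a halogen atom sits directly on C5. In the methyl member `[CH2:9]=[CH:2][C:5](=[CH2:1])C`, C5 bears a saturated carbon.

The forecaster reasoned that the barrier would depend on how well the group on C5 raises the occupied orbital of the diene and stabilises positive charge across C2, C5 and C1. The forecaster expected the methyl group to give the lowest barrier as a clean donor. The forecaster judged that chlorine would balance donation against inductive pull best and that bromine would donate slightly less. Fluorine should come above both because its strong inductive pull would lower the diene's occupied orbital. All three halogens should stay a little above methyl. The cyano and formyl groups should drain density from the diene and give the two highest barriers. The forecaster expected formyl to sit just above cyano as the stronger conjugative acceptor.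

Now the energies. What follows is electronic energy at ωB97M-V/def2-TZVP on geometries from B3LYP-D3(BJ)/def2-SVP in the gas phase wherever nothing else is named, with each barrier counted from the separated molecules. The members are compared by their exo transition states, and the endo ones are left out. As to the climb in each member, the blind forecast that the barriers would rise in the order the methyl member, the chloro member, the bromo member, the fluoro member, the cyano member and the formyl member does not hold: in rising order of the barrier in electronic energy above the separated molecules at ωB97M-V/def2-TZVP//B3LYP-D3(BJ)/def2-SVP in the gas phase: the formyl member, 24.9 kcal/mol; the cyano member, 27.6 kcal/mol; the bromo member, 29.6 kcal/mol, and the chloro member, 30.1 kcal/mol, and the methyl member, 30.1 kcal/mol, about the same; the fluoro member, 32.2 kcal/mol. The series covers a range of 7.3 kcal/mol between the lowest and the highest value of the barrier in electronic energy above the separated molecules at ωB97M-V/def2-TZVP//B3LYP-D3(BJ)/def2-SVP in the gas phase in the series.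

For the whole step from the two molecules to the ring, in rising order of the reaction energy in electronic energy between the separate, relaxed molecules of the two sides at ωB97M-V/def2-TZVP//B3LYP-D3(BJ)/def2-SVP in the gas phase: the formyl member, -26.6 kcal/mol; the bromo member, -24.0 kcal/mol, and the chloro member, -23.6 kcal/mol, and the cyano member, -23.5 kcal/mol, and the methyl member, -23.4 kcal/mol, about the same; the fluoro member, -21.4 kcal/mol. Does the reaction energy go along with the barrier here?

Among the six members, in every pair that differs in both, the lower barrier in electronic energy above the separated molecules at ωB97M-V/def2-TZVP//B3LYP-D3(BJ)/def2-SVP in the gas phase goes with the lower reaction energy between the separate, relaxed molecules of the two sides; in three further pairs the barrier differs though the reaction energy does not.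

Next come the charges at the saddle point. By bond order is meant the Wiberg bond order in the IAO basis, by charge the IAO charge, at B3LYP-D3(BJ)/def2-SVP. Start with the carbon end of the C1-O7 bond: in rising order of the charge on C1 at the transition state: the fluoro member, -0.15 e; the chloro member, -0.12 e, and the methyl member, -0.12 e, and the bromo member, -0.11 e, about the same; the cyano member, -0.08 e, and the formyl member, -0.08 e, about the same. At the oxygen end, in rising order of the charge on O7 at the transition state: the methyl member, -0.42 e, and the fluoro member, -0.41 e, and the bromo member, -0.40 e, and the chloro member, -0.40 e, about the same; the formyl member, -0.37 e, and the cyano member, -0.36 e, about the same.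

On where the saddle point sits, the transition state is central in all six members. For the two members with a multiply bonded group on C5, the optimised structures have lengths of 2.39 Å for C9-C3 and 1.77 Å for C1-O7 at the transition state of the cyano member and lengths of 2.38 Å for C9-C3 and 1.76 Å for C1-O7 at the transition state of the formyl member. The halogen members have lengths of 2.19 Å for C9-C3 and 1.88 Å for C1-O7 at the transition state of the bromo member, lengths of 2.18 Å for C9-C3 and 1.89 Å for C1-O7 at the transition state of the chloro member and lengths of 2.14 Å for C9-C3 and 1.91 Å for C1-O7 at the transition state of the fluoro member. The methyl member rounds out the set with lengths of 2.16 Å for C9-C3 and 1.93 Å for C1-O7 at the transition state of the methyl member. At the transition state of the cyano member, C9-C3 is less advanced than C1-O7, and at the transition state of the formyl member, C1-O7 is further along than C9-C3. C1-O7 and C9-C3 are about equally far along at the transition state of the methyl member, and C1-O7 and C9-C3 are about equally far along at the transition state of the fluoro member.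

Does the C9-C3 distance at the transition state go along with the barrier?

Among the six members, in every pair that differs in both, the lower barrier in electronic energy above the separated molecules at ωB97M-V/def2-TZVP//B3LYP-D3(BJ)/def2-SVP in the gas phase goes with the longer C9-C3 distance at the transition state; in two further pairs the barrier differs though that distance does not.

And does the C1-O7 distance at the transition state go along with the barrier?

Among the six members, in every pair that differs in both, the lower barrier in electronic energy above the separated molecules at ωB97M-V/def2-TZVP//B3LYP-D3(BJ)/def2-SVP in the gas phase goes with the shorter C1-O7 distance at the transition state; in four further pairs the barrier differs though that distance does not.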